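Student: What does this step do to its atoms, and what do I allow for on its barrier?

Tutor: Start from what the drawing puts on each atom that takes part: `[BH3-:3][NH3+:8].c1ccc([C:1](C2CC2)=[O:4])cc1>>[BH2:3][NH2:8].c1ccc([C@@H:1](C2CC2)[OH:4])cc1`.

As drawn, from left to right, this step is a transfer of two hydrogens from an amine borane to a carbonyl group.

The amine borane is built around two atoms, B3 and N8, joined by a single bond. B3 carries three hydrogens, H3 among them, and a formal negative charge. N8 carries three hydrogens, H8 among them, and a formal positive charge. The other molecule is a ketone. Its carbonyl carbon C1 is double-bonded to O4 and bears two carbon groups, a phenyl group and a cyclopropyl group. The phenyl group is a six-membered ring and the cyclopropyl group a three-membered ring. As drawn, neither C1 nor O4 bears a hydrogen.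

Now read across the arrow. Two bonds break, B3-H3 and H8-N8. Two bonds form, H3-C1 and H8-O4. The hydrogen from boron ends on carbon, and the hydrogen from nitrogen ends on oxygen. C1-O4 drops to a single bond. B3-N8 is drawn as a single bond on both sides of the arrow. The phenyl and cyclopropyl groups are drawn unchanged on both sides.

New on the right is an alcohol: C1 is now a stereocentre, drawn as one configuration, with the former H3 as its new substituent, and O4 bears the former H8. In the other product, B3 and N8 each bear two hydrogens, and neither atom has a formal charge.

Counted from the separated molecules: electronic energies, gas phase, geometries from B3LYP-D3(BJ)/def2-SVP throughout. +3.6 kcal/mol: by so much this step's barrier moves from B3LYP-D3(BJ)/def2-SVP, 3.6 kcal/mol, to B3LYP-D3(BJ)/def2-TZVP, 7.2 kcal/mol. Its class, 41 steps computed alike, has a median of +3.6 kcal/mol for that change, with eight of ten from +3.1 kcal/mol to +4.0 kcal/mol: this step lies inside that span. What to allow for on a next step of this class computed alike: 0.5 kcal/mol around the barrier at B3LYP-D3(BJ)/def2-SVP with the class's median added, as in eight of ten or more of these steps. For this step too the sum came within the allowance: 7.2 kcal/mol, 0.0 kcal/mol from its barrier at B3LYP-D3(BJ)/def2-TZVP; with nothing added the two barriers lie 3.6 kcal/mol apart; this step is one of the 41 steps counted.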